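The reaction as drawn is `C[Si](C)(C)C/[C:5](=[C:6](\C)[CH3:4])[CH:8]=[O:9]>>C[Si](C)(C)C/[C:5]([C:6](C)=[CH2:4])=[CH:8]/[OH:9]`. C4 is a methyl carbon on C6, and a second methyl group stands on the same atom. C5 holds the formyl group of C8 and O9, and also a trimethylsilylmethyl group.

As drawn, from left to right, this step is a [1,5] sigmatropic shift of hydrogen from a methyl group, cis to the carbonyl group, to the oxygen of an enone or enal, giving a dienol.

What is the molecule on the left? It is an enal: C6 and C5 share its carbon-carbon double bond, and C8 and O9 share its carbonyl double bond. H4 is one of the three hydrogens of the methyl group at C4.

What is the molecule on the right? It is a dienol. C4 is now a methylene end with two hydrogens, and O9 is the oxygen of a hydroxyl group on C8.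

Which bond is new, and which is gone? The H4-O9 bond forms, and the H4-C4 bond breaks. The five atoms C4, C6, C5, C8 and O9 make an open chain, with H4 at one end of it on the left and at the other end on the right.

What becomes of the bonds along that chain? C4-C6 rises to a double bond, and C5-C8 rises to a double bond. C6-C5 drops to a single bond, and C8-O9 drops to a single bond.

Everything here is at B3LYP-D3(BJ)/def2-SVP in the gas phase, the geometries and harmonic frequencies too; both reaction energies are differences between the reactant and the product, each at its lowest located minimum, product side less reactant side; throughout this class one molecule becomes another; free energies are for ideal gases at 298.15 K, each species at 1 atm.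

For this step the calculation gives a reaction energy of 10.7 kcal/mol in electronic energy and of 11.4 kcal/mol in free energy: its correction is +0.7 kcal/mol.

By itself the entropy term is +0.3 kcal/mol: no molecule is gained or lost, so little free motion is traded for vibration or back; beside the entropy term stands +0.4 kcal/mol of zero-point energy and thermal enthalpy.

Across all classes, over 14,077 computed steps in which one molecule becomes another (none larger than 26 non-hydrogen atoms), the middle one of the corrections is 0.0 kcal/mol; four in five stay between -1.7 kcal/mol and +2.8 kcal/mol; where no class is known, nothing is added to the electronic reaction energy; keep a margin of 2.8 kcal/mol.

The 153 steps counted for this class have their median correction at +1.3 kcal/mol, and four in five of the corrections lie between +0.9 kcal/mol and +1.9 kcal/mol; this step lies under that range.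

The class's rule gives a further step's reaction energy in free energy as its electronic reaction energy plus 1.3 kcal/mol, give or take 0.6 kcal/mol (how far that range reaches from its median); both margins are on the correction between the two kinds of energy, neither on the level's own error.

This step by the coarser rule: 10.7 kcal/mol unchanged, against 11.4 kcal/mol from the calculation, a gap of 0.7 kcal/mol, inside that rule's margin of 2.8 kcal/mol.

By the class's median, 10.7 kcal/mol plus 1.3 kcal/mol, the estimate for this step is 12.0 kcal/mol: a gap of 0.6 kcal/mol to the computed 11.4 kcal/mol, inside the class's margin of 0.6 kcal/mol; the nearer estimate is the class's; since the class's margin is the longer side of the class's range, a step beyond the end nearer the median can still lie inside that margin.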